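The cyanomethyl member: `C[C:4]1(C)[CH:1]=[CH:5][CH:7]=[C:9](CC#N)[S:6]1>>C[C:4](C)=[CH:1]/[CH:5]=[CH:7]\[C:9](CC#N)=[S:6]`. The ethoxy member: `CCO[C:9]1=[CH:7][CH:5]=[CH:1][C:4](C)(C)[S:6]1>>CCO[C:9](/[CH:7]=[CH:5]\[CH:1]=[C:4](C)C)=[S:6]`. Read from left to right, both reactions drawn here are of one class: each is a six-electron ring opening of a 2H-thiopyran, in which the bond from sulfur to the saturated ring carbon breaks, to an open-chain thiocarbonyl compound with a cis middle double bond.

Only the group on C9 differs between the two structures: the cyanomethyl member carries a cyanomethyl group there, joined through its methylene carbon, and the ethoxy member carries an ethoxy group, joined through its oxygen. Each reactant is a six-membered ring of five carbons and one sulfur. In both, the saturated ring carbon C4 bears two methyl groups and is bonded to S6 and C1. The ring's drawn double bonds are C1-C5 and C7-C9, and C9 is bonded to S6.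

The drawn change is the same in both reactions. S6-C4 breaks, no bond forms, and the ring opens. S6-C9 rises to a double bond. C4-C1 rises to a double bond. C5-C7 rises to a double bond. C1-C5 drops to a single bond, and C7-C9 drops to a single bond.

The changed group stands next to the breaking bond, not on it: C9 is bonded to S6 and lies two bonds from C4. The cyanomethyl member opens to a thioketone, the ethoxy member to a thionoester. In each, an open chain runs from the sulfur on C9 through C7, C5 and C1 to C4, which keeps its two methyl groups.

No structure is optimised anew for the other kind of energy: geometries and harmonic frequencies are those of B3LYP-D3(BJ)/def2-SVP; for either member a barrier is the height above the reactant at its lowest located minimum; two barriers that lie 1.0 kcal/mol or less apart count as too close to call; the level B3LYP-D3(BJ)/def2-SVP and the gas phase apply to every barrier here; a free energy here means 298.15 K and an ideal gas at 1 atm for every molecule. For the cyanomethyl member the barrier in electronic energy is 23.7 kcal/mol, for the ethoxy member it is 16.4 kcal/mol; the gap is 7.3 kcal/mol, and the lower barrier is the ethoxy member's. The barriers in free energy are 21.6 kcal/mol for the cyanomethyl member and 15.3 kcal/mol for the ethoxy member; the gap is 6.3 kcal/mol, and the lower barrier is the ethoxy member's. Between electronic energy and free energy the two barriers move by -2.1 kcal/mol (the cyanomethyl member) and -1.1 kcal/mol (the ethoxy member); the ethoxy member's barrier less the cyanomethyl member's makes a gap of -7.3 kcal/mol before the change and of -6.3 kcal/mol after, a move of 1.0 kcal/mol. Taking the counted pairs of the class together, 263 pairs of 242 reactions, by size, the median move is 1.6 kcal/mol for a barrier and 0.2 kcal/mol for a gap, and eight gaps of ten move by 0.7 kcal/mol or less; counted over the 160 pairs whose gap is called in electronic energy: the same order in free energy in 150, the other order in none, too close to call in 10; this pair is one of those counted. Turning to a further pair of the class, what the gap is in electronic energy serves as the estimate in free energy, and eight of ten stay within 0.7 kcal/mol of that; a single barrier is another matter: its median move, 1.6 kcal/mol, is at least twice the gap's, 0.2 kcal/mol; the 0.7 kcal/mol comes from the spread of the gaps' moves and says nothing of the error of the harmonic treatment. For this pair the gap's move is 1.0 kcal/mol: beyond the 0.7 kcal/mol that covers eight cases of ten; the order of the two holds, with the ethoxy member the lower in electronic energy as in free energy.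

How often such an estimate holds was counted on some computed cases of the class; for further cases it may hold less often.

B3LYP-D3(BJ)/def2-SVP puts the electronic barriers too low: on the same geometries ωB97M-V/def2-TZVP gives 32.0 kcal/mol for the cyanomethyl member and 25.4 kcal/mol for the ethoxy member.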